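`c1cc(-c2ccoc2)[n:6][c:9]([N:4]=[N+:7]=[N-:5])c1>>c1cc(-c2ccoc2)[n:6]2[n:5][n:7][n:4][c:9]2c1`

`O=[N+]([O-])c1ccc(-c2ccc[c:9]([N:4]=[N+:7]=[N-:5])[n:6]2)cc1>>O=[N+]([O-])c1ccc(-c2ccc[c:9]3[n:4][n:7][n:5][n:6]23)cc1`

Read from left to right, both reactions drawn here are of one class: each is an azide-tetrazole ring closure.

The single change between the two structures is the aryl group on the pyridine ring: a 3-furyl group in the 3-furyl member, a 4-nitrophenyl group in the 4-nitrophenyl member. The rest of the two drawings is identical. Each reactant is a pyridine with two substituents, one on either ring carbon bonded to the ring nitrogen N6. One of these carbons is C9, which carries the azide chain N4, N7, N5, attached through N4, with N5 as its terminal atom. The other carbon carries the varied group. The 3-furyl group is a furan ring, bonded through a carbon that is not adjacent to its oxygen. The 4-nitrophenyl group is a benzene ring with its nitro group opposite the bond to the pyridine.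

In both reactions one bond forms, N6-N5, between the ring nitrogen and the terminal azide nitrogen, and no bond breaks as drawn. The new bond closes a five-membered ring of N6, N5, N7, N4 and C9. C9-N4, drawn single in the azide, gains double-bond character. The varied group stands on no reacting atom: it is bonded to the carbon next to N6. Each product is a tetrazole ring fused to the six-membered ring, the two rings sharing N6 and C9, with the varied group on the carbon next to N6.

Either member's barrier starts from the reactant at its lowest located minimum; the geometries come from B3LYP-D3(BJ)/def2-SVP for both levels; the kind of energy and the medium stay the same throughout: electronic energy, in the gas phase; two barriers that lie 1.0 kcal/mol or less apart count as too close to call.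

At B3LYP/def2-SVP the calculation gives 20.7 kcal/mol for the 3-furyl member and 22.5 kcal/mol for the 4-nitrophenyl member; the gap is 1.8 kcal/mol, and the lower barrier is the 3-furyl member's.

At B3LYP-D3(BJ)/def2-SVP, the 3-furyl member has a barrier of 19.6 kcal/mol and the 4-nitrophenyl member one of 21.4 kcal/mol: the two lie 1.8 kcal/mol apart, and the 3-furyl member has the lower barrier.

With the change of level the 3-furyl member's barrier moves by -1.1 kcal/mol and the 4-nitrophenyl member's by -1.1 kcal/mol; the gap, the 4-nitrophenyl member's barrier less the 3-furyl member's, stays at +1.8 kcal/mol: unchanged to the tenth.

For the 424 pairs counted in this class, which 368 reactions make up, a barrier's move has a median size of 0.6 kcal/mol, a gap's move one of 0.1 kcal/mol, and eight of ten gaps move by no more than 0.1 kcal/mol; counted over the 86 pairs whose gap is called at B3LYP/def2-SVP: the same order at B3LYP-D3(BJ)/def2-SVP in 79, the other order in none, too close to call in 7; the count takes in this pair too.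

When a further pair of the class is taken up, the gap at B3LYP-D3(BJ)/def2-SVP is usually found within 0.1 kcal/mol of the gap at B3LYP/def2-SVP; against a gap's 0.1 kcal/mol, a barrier's own median move is 0.6 kcal/mol: twice as much or more; how true either level is lies outside these numbers.

Worked on this pair: a move of 0.0 kcal/mol, within the allowance of 0.1 kcal/mol; the order of the two holds, with the 3-furyl member the lower at B3LYP/def2-SVP as at B3LYP-D3(BJ)/def2-SVP.

How often such an estimate holds was counted on some computed cases of the class; for further cases it may hold less often.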